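Look at this step with me, and ask which bonds, by their atom labels, have to be made and which broken: `c1cncc([C:3]([CH:8]=[C:10]=[O:1])=[O:7])c1.CS(=O)(=O)/[N:5]=[CH:4]/C>>CS(=O)(=O)[N:5]1[C:10](=[O:1])[CH:8]=[C:3](c2cccnc2)[O:7][C@H:4]1C`. The step drawn here, read from left to right, is a [4+2] cycloaddition of an alpha-oxoketene with an imine to a 2,3-dihydro-1,3-oxazin-4-one. Which bonds are new on the product side? Two bonds form, O7-C4 and C10-N5. And which are gone? No bond breaks outright in the drawing, and what you see in place of a break is a change of order. O7-C3 drops to a single bond, C8-C10 drops to a single bond, and C4-N5 drops to a single bond. C3-C8 rises to a double bond. What are you looking at on the left? You have two molecules there. One is the alpha-oxoketene, an open chain in which O7, C3, C8 and C10 run in that order, with C10 as the ketene carbon and O7 as the ketone oxygen. The other is the imine, and its double bond joins C4 to N5. And on the right? You have one molecule, and its ring has six atoms. Read the ring off the drawing: N5, C10, C8, C3, O7, C4, and back to N5. What sits at the reacting atoms? N5 carries a methanesulfonyl group. C4 carries a methyl group and a hydrogen, and in the product it is a stereocentre, drawn as one enantiomer. C3 carries a pyridine ring, joined at a position meta to the ring nitrogen. C8 carries one hydrogen.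

In this class two molecules become one; energies, geometries and harmonic frequencies alike come from B3LYP-D3(BJ)/def2-SVP, gas phase; each reaction energy is the difference between the separate, relaxed molecules of the two sides: what the product side has, less what the reactant side has; 298.15 K, every species an ideal gas at 1 atm. For this step the calculation gives a reaction energy of -39.4 kcal/mol in electronic energy and of -19.2 kcal/mol in free energy: its correction is +20.2 kcal/mol. The entropy term alone comes to +16.3 kcal/mol: the product is one molecule where two moved and turned freely, and that motion is now vibration; zero-point energy and thermal enthalpy make up the other +3.9 kcal/mol of the correction. Taking every class together, over 22,021 computed steps in which two molecules become one, none larger than 28 non-hydrogen atoms, the correction has a median of +18.1 kcal/mol, and four in five lie between +16.1 kcal/mol and +19.7 kcal/mol; for a similar step of a class not counted here: add 18.1 kcal/mol to its electronic reaction energy; margin 2.0 kcal/mol. The margin is too narrow for some kinds of joining, though, whose correction is only about 15 kcal/mol. Set apart as this class, 40 counted steps show a median correction of +20.2 kcal/mol, with +19.5 kcal/mol to +21.1 kcal/mol for four in five; the step told here stands inside that range. To estimate the reaction energy in free energy of a further step of this class, add 20.2 kcal/mol to its electronic reaction energy and allow 0.9 kcal/mol (how far that range reaches from its median); the two margins come from how far the corrections scatter; the error of the level itself is in neither. For this step the coarser estimate is -21.3 kcal/mol, the computed value -19.2 kcal/mol: 2.1 kcal/mol away, outside the coarser rule's margin of 2.0 kcal/mol. The class's rule on this step: -39.4 kcal/mol plus 20.2 kcal/mol gives -19.2 kcal/mol, which is the computed value to the tenth; of the two the class's rule lands nearer.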